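How far does the barrier of `C/[N+:2]([O-:4])=[CH:7]/C#N.C[C:8](C)=[N:9]C1CC1>>C[N:2]1[O:4][N:9](C2CC2)[C:8](C)(C)[C@@H:7]1C#N` depend on the calculation behind it, and what do I allow for on a next step of this kind?

Two bonds have to be made, C7-C8 and O4-N9, and C7-N2 and C8-N9 each drop to a single bond. The step drawn here, read from left to right, is a 1,3-dipolar cycloaddition of a nitrone to an imine. This way round is one of two ways in which these two partners could add; calculation alone does not settle which way such partners take in an experiment. Start with the nitrone: N2 carries a methyl group and a formal positive charge, O4 on it carries the formal negative charge, and the double bond runs from N2 to C7, which bears one hydrogen and the cyano group. In the imine, C8 bears two methyl groups and is double-bonded to N9, which carries the cyclopropyl group. The product has a new saturated five-membered ring in which N2, O4 and N9 stand in a row, and it carries no formal charges. C7 is now a stereocentre, with hydrogen and the cyano group on it, and C8 is a saturated carbon with its two methyl groups. The transition state is exo, with the reacting atoms in a ring of five atoms.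

On geometries from B3LYP-D3(BJ)/def2-SVP throughout: electronic energies in the gas phase, with barriers from the separated molecules. -2.3 kcal/mol: by so much this step's barrier moves from M06-2X/def2-TZVP, 30.6 kcal/mol, to ωB97M-V/def2-TZVP, 28.3 kcal/mol. In its class 65 steps are computed alike, median move -0.7 kcal/mol; between -1.1 kcal/mol and -0.3 kcal/mol fall eight of ten moves: this step lies under the lower end of that span. Take the barrier at M06-2X/def2-TZVP of a next step computed alike and add the median of its class; the barrier at ωB97M-V/def2-TZVP should lie within 0.4 kcal/mol of that: no fewer than eight of ten counted steps lay within the allowance. Before anything is added, this step's two barriers stand 2.3 kcal/mol apart; the sum with the median, 29.9 kcal/mol, is 1.6 kcal/mol off, outside the allowance. None of the 65 steps counted is this step.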